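Begin with what the drawings can settle. The 4-nitrophenyl member is `C/[N+:8]([CH2-:9])=[CH:7]/c1ccc([N+](=O)[O-])cc1.C[C:4]#[C:5]Br>>C[N:8]1[CH2:9][C:5](Br)=[C:4](C)[C@H:7]1c1ccc([N+](=O)[O-])cc1`, and the phenyl member is `C/[N+:8]([CH2-:9])=[CH:7]/c1ccccc1.C[C:4]#[C:5]Br>>C[N:8]1[CH2:9][C:5](Br)=[C:4](C)[C@H:7]1c1ccccc1`. In both, C7 carries an aromatic ring and one hydrogen and is drawn double-bonded to N8. N8 bears the formal positive charge, a methyl group and C9, a methylene end with the formal negative charge. On the alkyne, C4 carries a methyl group and C5 a bromine atom. Two bonds form, C7-C4 and C9-C5, the C7-N8 double bond becomes single, and C4-C5, a triple bond as drawn, stands as a double bond in the product. The product is a five-membered ring with one nitrogen in it.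

The one change is a nitro group on the aromatic ring. That ring stands directly on C7, an atom that gains a bond. The nitro group itself is further off, at the ring position opposite the point of attachment.

A drawing of this kind gives connectivity and formal charges. It gives neither a height nor a timing, and a careful reader takes nothing further from it. What, then, has to be known? Does a group at that distance reach the barrier at all, and in which direction? Does the new bond at C7 stand differently at the transition state? Does the bond at the other end of the forming ring? How evenly do the two change, and where does the step end?

Take the barrier, and state its terms: the setting, unless another is named: electronic energy, ωB97M-V/def2-TZVP//B3LYP-D3(BJ)/def2-SVP, the gas phase, with a barrier measured from the separated molecules. The phenyl member has a 1.9 kcal/mol barrier in electronic energy above the separated molecules at ωB97M-V/def2-TZVP//B3LYP-D3(BJ)/def2-SVP in the gas phase for the phenyl member. The 4-nitrophenyl member comes to a 2.9 kcal/mol barrier in electronic energy above the separated molecules at ωB97M-V/def2-TZVP//B3LYP-D3(BJ)/def2-SVP in the gas phase for the 4-nitrophenyl member. Read from one member to the other, the barrier in electronic energy above the separated molecules at ωB97M-V/def2-TZVP//B3LYP-D3(BJ)/def2-SVP in the gas phase of the 4-nitrophenyl member lies 1.1 kcal/mol above that of the phenyl member.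

An energy gap says nothing yet about the structures at the saddle point, and those need their own evidence. Here the evidence is bond order, and the bond orders are of Wiberg's kind, in the IAO basis, at B3LYP-D3(BJ)/def2-SVP. The change sits on the carbon of C7-C4, and the question goes there, then on to C9-C5. How much of its change has each bond made in each member? In the calculation, the two members are about the same in the mean share of their change in bond order that the two forming bonds have made, the share of its change in bond order that C7-C4 has made and the share of its change in bond order that C9-C5 has made, all at the transition state. And where on the path do these structures stand? The answer is that the transition state is early in both members.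

How evenly do the two new bonds change in each member? The synchronicity at the transition state of the 4-nitrophenyl member, 0.73, is smaller than that at the transition state of the phenyl member, 0.79.

Where does the step end, once the ring is closed? The reaction energy in electronic energy between the separate, relaxed molecules of the two sides at ωB97M-V/def2-TZVP//B3LYP-D3(BJ)/def2-SVP in the gas phase for the phenyl member, -92.9 kcal/mol, is lower than that for the 4-nitrophenyl member, -90.3 kcal/mol.

One question remains for a sceptic: how far does the effect on the barrier hang on the level of theory? The calculation adds that the barrier in electronic energy above the separated molecules at B3LYP-D3(BJ)/def2-SVP in the gas phase for the phenyl member, -0.9 kcal/mol, and that for the 4-nitrophenyl member, 0.0 kcal/mol, are about the same.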